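What could the forecaster see? It had the structures, the bonds that change, the level, the medium and the question. It had no number of the calculation. I begin from the same place, with the reaction as drawn: `C/[C:6](=[CH:1]/O)[NH:5]C.[H]/[N:8]=[CH:4]/O>>C/[C:6]([CH:1](O)[CH:4](O)[NH2:8])=[N:5]/C`. Partner A is `C[NH:5]/[C:6](C)=[CH:1]\O`, which bears C1, H5, N5 and C6, and partner B is `[H]/[N:8]=[CH:4]/O`, which bears C4 and N8.

I read the drawing step by step. C1 carries a hydroxyl group and a double bond to C6. C6 carries a methyl group and N5. N5 carries a methyl group and H5. C4 carries a hydroxyl group and a double bond to N8. The C1-C4 bond forms. The N8-H5 bond forms. The N5-H5 bond breaks. C4-N8 drops to a single bond. C1-C6 drops to a single bond. C6-N5 rises to a double bond. The atoms H5, N5, C6, C1, C4 and N8 form a ring of six atoms at the transition state.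

Now the forecaster's reasoning. The forecaster reasoned that the hydroxyl group on C1 and the methylamino group on C6 would push electron density into C1, though it was probably mistaken about the hydroxyl group, which pushes π density towards the far carbon, C6. It thought C1 would be a good nucleophilic carbon. It expected the hydroxyl group on C4 to damp the electrophilicity of that carbon. The forecaster argued that the moving hydrogen would keep charge from building up. The forecaster inferred a barrier from these points. The forecaster pictured C1-C4 midway to a bond at the transition state. It expected H5 to stay mostly bound to N5 yet noticeably stretched. It reasoned that the proton would follow the developing charge. It concluded that a midway C1-C4 bond and a beginning hydrogen transfer would put the transition state in the central region.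

I turn to the calculation. The path has a single stage. The saddle point carries a single imaginary frequency of 957i cm-1. In that mode, N5-H5 makes up 58% of the stretching of the three forming and breaking bonds in the imaginary mode. Also in that mode, C1-C4 makes up 2% of the stretching of the three forming and breaking bonds in the imaginary mode.

I need energies now. What follows is electronic energy at ωB97M-V/def2-TZVP on geometries from B3LYP-D3(BJ)/def2-SVP in the gas phase wherever nothing else is named, with each barrier counted from the complex of the two partners. The whole step comes to a -8.6 kcal/mol reaction energy in electronic energy between the minima at the two ends of the path at ωB97M-V/def2-TZVP//B3LYP-D3(BJ)/def2-SVP in the gas phase. One count of the climb stands at a 28.9 kcal/mol barrier in electronic energy above the separated molecules at B3LYP-D3(BJ)/def2-SVP in the gas phase. The count I want stands at a 37.8 kcal/mol barrier in electronic energy above the complex of the two partners at ωB97M-V/def2-TZVP//B3LYP-D3(BJ)/def2-SVP in the gas phase. The blind forecast of 17.0 kcal/mol for the barrier in electronic energy above the complex of the two partners at ωB97M-V/def2-TZVP//B3LYP-D3(BJ)/def2-SVP in the gas phase came out 20.8 kcal/mol too low.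

Where does the climb go? Distortion is the next item, and the electronic distortion energy of partner B at B3LYP-D3(BJ)/def2-SVP in the gas phase, 9.4 kcal/mol, is smaller than that of partner A, 57.4 kcal/mol. Against that cost stands an electronic interaction energy of -38.0 kcal/mol between the two distorted partners at the transition state at B3LYP-D3(BJ)/def2-SVP in the gas phase.

Now the new carbon-carbon contact. The optimised structure has a C1-C4 distance of 2.32 Å at the transition state. The forecast of 2.15 Å for C1-C4 came out 0.17 Å too short.

Next I take the bond that H5 leaves. It starts from an N5-H5 distance of 1.02 Å at the reactant end of the path. The saddle point has an N5-H5 distance of 1.43 Å at the transition state. The forecast of 1.20 Å for N5-H5 came out 0.23 Å too short. I compare the two partners of the hydrogen: N5-H5 at the transition state, 1.43 Å, is longer than N8-H5, 1.20 Å.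

Last question: how far has each bond come? By bond order is meant the Wiberg bond order in the IAO basis, by charge the IAO charge, at B3LYP-D3(BJ)/def2-SVP. C1-C4 stands at 30% of its change in bond order at the transition state. N8-H5 stands at 62% of its change in bond order. N5-H5 stands at 65% of its change in bond order. The three remaining bonds carry a C1-C6 bond order of 1.41, a C6-N5 bond order of 1.36 and a C4-N8 bond order of 1.40. The three forming and breaking bonds have made 52% of their change in bond order on average. I note a synchronicity of 0.79 at the transition state. The blind forecast that the transition state would be central holds: the transition state is central.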